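The chloro member: `C=C[C:2]#[N+:1][O-:7].O=C/[CH:9]=[CH:5]/Cl>>C=C[C:2]1=[N:1][O:7][C@@H:9](C=O)[C@@H:5]1Cl`. The trifluoromethyl member: `C=C[C:2]#[N+:1][O-:7].O=C/[CH:9]=[CH:5]/C(F)(F)F>>C=C[C:2]1=[N:1][O:7][C@@H:9](C=O)[C@@H:5]1C(F)(F)F`.

The pair shown is made of two reactions of a single class: from left to right as drawn, a 1,3-dipolar cycloaddition of a nitrile oxide to an alkene each time.

One group separates the two reactions: the chlorine atom of the chloro member is a trifluoromethyl group in the trifluoromethyl member. Each left-hand side holds two separate molecules. One is the nitrile oxide: C2 carries a vinyl group and is triply bonded to N1, and N1 is bonded to O7, with a formal positive charge on N1 and a formal negative charge on O7. The other is an alkene with a double bond between C9 and C5; C9 carries an aldehyde group and C5 carries the group that is changed. Each right-hand side holds a single molecule with a five-membered ring made of C2, N1, O7, C9 and C5. Two bonds form, C2-C5 and O7-C9, and these close the ring. C2-N1 drops to a double bond, C5-C9 drops to a single bond, and the formal charges on N1 and O7 are gone. The changed group sits directly on C5 on both sides, an atom whose bonds change: on the left it is on a carbon of the double bond, and on the right on the ring carbon that holds the new bond C2-C5. In the chloro member the chlorine atom is bonded to C5; in the trifluoromethyl member the group's carbon is bonded to C5, and the three fluorine atoms sit on that carbon.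

The level B3LYP-D3(BJ)/def2-SVP and electronic energy are common to the four reaction energies; in the solvent model no structure is relaxed again: reactants and products stand as optimised in the gas phase; both reaction energies are defined alike: the difference between the separate, relaxed molecules of the two sides, with the left-hand side subtracted; two reaction energies within 1.0 kcal/mol of each other are too close to call; otherwise the more negative one is named as the lower.

In the gas phase the reaction energy of the chloro member is -38.9 kcal/mol and that of the trifluoromethyl member -40.4 kcal/mol; the trifluoromethyl member's reaction energy is the lower of the two, by 1.5 kcal/mol.

The chloro member's reaction energy in a conductor-like polarizable continuum model of toluene amounts to -38.2 kcal/mol, the trifluoromethyl member's to -39.6 kcal/mol: a difference of 1.4 kcal/mol, and the trifluoromethyl member lies lower.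

On paper, the trifluoromethyl member's reaction forwards and the chloro member's backwards add up to an exchange, whose energy is the trifluoromethyl member's reaction energy less the chloro member's.

The step from the gas phase to the conductor-like model of toluene changes the reaction energy of the chloro member by +0.7 kcal/mol and that of the trifluoromethyl member by +0.8 kcal/mol; with its sign, the difference is -1.5 kcal/mol before and -1.4 kcal/mol after the change, 0.1 kcal/mol apart.

For 865 pairs from 961 reactions of the class, signs aside, the median is 0.4 kcal/mol for a reaction energy's shift and 0.3 kcal/mol for a difference's change, and 0.7 kcal/mol bounds the change in eight pairs out of ten; ranking is possible in the gas phase for 624 pairs: in the conductor-like model of toluene the ranking comes out the same in 589, opposite in none, too close to call in 35; this pair was itself counted.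

Given a further pair from this class, take the difference as it stands in the gas phase and use that value in the conductor-like model of toluene: eight pairs out of ten stay within 0.7 kcal/mol; the lower member stays the lower in 589 of 624 pairs that can be ranked; single reaction energies are shifted more, but less than twice as much: 0.4 kcal/mol against 0.3 kcal/mol in the median; the 0.7 kcal/mol reflects how the differences scatter, not how accurate the continuum model is.

For this pair the rule is off by 0.1 kcal/mol, a miss within the 0.7 kcal/mol that covers eight pairs in ten; the ranking is the same both times: the trifluoromethyl member lies lower in the gas phase and in the conductor-like model of toluene.

How often such an estimate holds was counted on some computed cases of the class; for further cases it may hold less often.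

On the same geometries the more reliable ωB97M-V/def2-TZVP gives gas-phase reaction energies of -46.2 kcal/mol for the chloro member and -47.0 kcal/mol for the trifluoromethyl member.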